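`Fc1ccccc1[C@@H:2]1[CH2:3][C:9](C(F)(F)F)=[N:7]1>>Fc1ccccc1/[CH:2]=[N:7]/[C:9](C(F)(F)F)=[CH2:3]`

`CCC(=O)[C@H:2]1[CH2:3][C:9](C(F)(F)F)=[N:7]1>>CCC(=O)/[CH:2]=[N:7]/[C:9](C(F)(F)F)=[CH2:3]`

One class holds both reactions shown: taken from left to right as drawn, either one is a four-electron ring opening of a 1-azetine.

A single group separates the two structures: C2 carries a 2-fluorophenyl group in the 2-fluorophenyl member and a propanoyl group in the propanoyl member. The left-hand side of each reaction is a four-membered ring of three carbons and one nitrogen. In it C2 is bonded to C3 and to N7, C3 is bonded to C9, and C9 is joined to N7 by a double bond. The right-hand side of each reaction is an open chain with its atoms in the order C2, N7, C9, C3, and C3 is a methylene end. The C3-C2 bond breaks, so the ring is open. N7-C2 rises to a double bond, C3-C9 rises to a double bond, and C9-N7 drops to a single bond. The right-hand side holds no pair of bonded atoms that is absent from the left-hand side. In both members the changed group stands directly on C2, an atom whose bonds change. On the left-hand side C2 is a saturated ring carbon with one hydrogen; on the right-hand side it is a doubly bonded carbon with one hydrogen. In the 2-fluorophenyl member a carbon of the aromatic ring is bonded to C2, and the fluorine stands on the neighbouring ring carbon, one atom further off. In the propanoyl member the carbonyl carbon is bonded to C2, and the ethyl part lies beyond that carbon.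

Which member has the lower, that is the more negative, reaction energy is said only for differences above 1.0 kcal/mol; only the medium changes; the reaction energies stay electronic and at B3LYP-D3(BJ)/def2-SVP; the same structures, those optimised in the gas phase, are used in both media; a reaction energy is, for both members, the difference between the reactant and the product, each at its lowest located minimum, left-hand side subtracted from right-hand side.

Taken in the gas phase, the reaction energy is -13.6 kcal/mol in the 2-fluorophenyl member's case and -10.0 kcal/mol in the propanoyl member's: a difference of 3.6 kcal/mol, and the 2-fluorophenyl member lies lower.

The reaction energies in a conductor-like polarizable continuum model of acetonitrile are -12.3 kcal/mol (the 2-fluorophenyl member) and -8.6 kcal/mol (the propanoyl member); the two differ by 3.7 kcal/mol, with the 2-fluorophenyl member the lower.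

The difference, the propanoyl member's reaction energy less the 2-fluorophenyl member's, is itself a reaction energy: that of a formal exchange, the propanoyl member's reaction run forwards and the 2-fluorophenyl member's run backwards.

The step from the gas phase to the conductor-like model of acetonitrile changes the reaction energy of the 2-fluorophenyl member by +1.3 kcal/mol and that of the propanoyl member by +1.4 kcal/mol; with its sign, the difference is +3.6 kcal/mol before and +3.7 kcal/mol after the change, 0.1 kcal/mol apart.

Within the class (313 counted pairs from 264 reactions), 0.4 kcal/mol is the median size of a difference's change, 0.9 kcal/mol that of a reaction energy's shift; in eight pairs out of ten the change is 0.8 kcal/mol or less; ranking is possible in the gas phase for 232 pairs: in the conductor-like model of acetonitrile the ranking comes out the same in 218, opposite in none, too close to call in 14; this pair is part of that count.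

For one more pair from the class, take the difference as it stands in the gas phase and use that value in the conductor-like model of acetonitrile: eight pairs out of ten stay within 0.8 kcal/mol; of the 232 ranked pairs the ranking survives in 218; one reaction energy alone shifts by 0.9 kcal/mol in the median, at least double the 0.4 kcal/mol of a difference; the counts compare one setting with the other and give no verdict on the continuum model.

Held against that rule, this pair's difference changes by 0.1 kcal/mol, within the rule's 0.8 kcal/mol; in the gas phase as in the conductor-like model of acetonitrile, the lower reaction energy belongs to the 2-fluorophenyl member.

How often such an estimate holds was counted on some computed cases of the class; for further cases it may hold less often.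

B3LYP-D3(BJ)/def2-SVP puts the gas-phase reaction energies too low: on the same geometries ωB97M-V/def2-TZVP gives -6.4 kcal/mol for the 2-fluorophenyl member and -4.0 kcal/mol for the propanoyl member.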